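`[H]/[N:6]=[C:7](/[C:3](O)=[CH:10]\[CH3:2])[CH2:5]O`

On the drawing, C7 carries the imine nitrogen N6, which bears one hydrogen, and a hydroxymethyl group whose carbon is C5; its neighbour C3 carries a hydroxyl group and a double bond to C10, and C10 bears one hydrogen and the methyl carbon C2, with H2 among the three hydrogens on C2: `[H]/[N:6]=[C:7](/[C:3](O)=[CH:10]\[CH3:2])[CH2:5]O>>O[CH3:5].O[C:3](=[C:7]=[NH:6])[CH:10]=[CH2:2]`. The steps classed with this one are steps that start from one molecule, taken from two public data sets and computed anew; they share one pattern of bonds with it: a carbon-hydrogen bond forms, a carbon-carbon bond breaks, a carbon-hydrogen bond breaks, two carbon-carbon single bonds become double bonds and a carbon-carbon double bond becomes a single bond. For the class it counts which bonds change and which of them share an atom, nothing else in the molecule; no member has more than 9 non-hydrogen atoms.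

The starting molecule is an open chain of five carbons, C2, C10, C3, C7 and C5. The step splits this one molecule into two. Two bonds break, C2-H2 and C5-C7, and one forms, C5-H2. Along the chain, C2-C10 rises to a double bond, C3-C10 drops to a single bond and C3-C7 rises to a double bond. At the saddle point H2, C2, C10, C3, C7 and C5 form a ring of six atoms, with N6 outside it. One product is methanol, in which C5 now bears three hydrogens, the former H2 among them, and its hydroxyl group. In the other product, C2 now bears two hydrogens and C7 bears two double bonds, one to C3 and one to N6.

In this class one molecule passes through the saddle point; its barriers here are measured from the minimum at the reactant end of the path, at B3LYP-D3(BJ)/def2-SVP, on that level's own geometries and harmonic frequencies, the gas ideal at 1 atm, 298.15 K. The Gibbs free energy of activation is the electronic barrier plus the changes in zero-point energy and thermal enthalpy, plus the entropy term, which is minus the temperature times the change in entropy. A correction of -5.8 kcal/mol leads from this step's barrier of 90.0 kcal/mol in electronic energy to 84.2 kcal/mol in free energy. -0.1 kcal/mol is the entropy term by itself: translation and nearly all rotation of the single molecule carry through to the saddle point unchanged. Over 30 counted steps of the class: a median correction of -4.2 kcal/mol, -5.5 kcal/mol to -2.7 kcal/mol for four in five; this step's correction lies under that range. With only the electronic barrier of a further step in hand: take off 4.2 kcal/mol, keep 1.5 kcal/mol as margin; at least four of five counted steps lay inside. 90.0 kcal/mol less 4.2 kcal/mol leaves 85.8 kcal/mol; computed: 84.2 kcal/mol; the gap, 1.6 kcal/mol, lies outside the margin. On the same geometries the more reliable ωB97M-V/def2-TZVP gives this step an electronic barrier of 98.1 kcal/mol.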